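`C1C(CCN(C1)c1c([c:6]([CH3:3])[c:5](-[c:7]2[c:1]([Cl:8])ccc[cH:4]2)[n:2]n1)C)NC(=O)c1c(C(F)(F)F)cc(F)cc1`

A: The part that moves is the bond C5-C7, which joins a pyridazine ring to a phenyl ring bearing chlorine. The pyridazine also carries a piperidine, and its nitrogen-bearing side chain ends in an amide of a fluorinated benzene ring: `C1C(CCN(C1)c1c([c:6]([CH3:3])[c:5](-[c:7]2[c:1]([Cl:8])ccc[cH:4]2)[n:2]n1)C)NC(=O)c1c(C(F)(F)F)cc(F)cc1`.

B: The motion is a biaryl-type turn through the plane.

A: Which groups flank the bond?

B: Next to the axis, C6 bears a methyl group, N2 is bare, C1 bears a chlorine and C4 bears a hydrogen.

A: What supplied the numbers?

B: A neural network potential named OrbMol v2 yielded structures and energies.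

B: The forecaster, shown only the drawing and the motion, first reasoned that the methyl on C6 and the chlorine on C1 sat beside the bond on opposite rings, which kept the rings from approaching coplanarity. Conjugation across C5-C7 seemed weak against that crowding, and the forecaster pictured a strongly twisted minimum, somewhat short of perpendicular, as N2 was small and let the chlorine lean toward it. The flat passage computed here looked like the easier of the two, with the methyl meeting H4 and the chlorine meeting N2. Even so, the forecaster counted two penalties: the methyl hydrogens such as H3 pressing on H4, and the chlorine lone pairs facing the nitrogen lone pair. Part of this, the reasoning went, could be relieved by opening the angles at C5 and C7, bending the bond out of line and turning the methyl, while some conjugation returned in the flat form. The forecaster judged the remote piperidine amide side chain to have little effect and committed to a single figure for the barrier.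

A: Which atoms meet in the calculated passage?

B: In the flat form C6 lines up with C4, and N2 with C1. The passage with C6 facing C1 was not computed. In the form it leaves the angle between the two ring planes is about 60°, at the saddle point 2°, in the form it reaches about 60°.

A: How did the forecast twist fare?

B: The guess for the twist at the start, 70°, lay about 10° too wide.

A: What stands behind these geometries?

B: The potential aims to copy ωB97M-V with def2-TZVPD.

A: Which contacts appear along the path?

B: Where C6 passes C4, the nearest approach is H3···H4 at 1.90 Å. At the transition state, where N2 meets C1, N2···Cl8 is down to 2.77 Å.

A: And the bond and its angle?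

B: In the form it leaves the angle C6-C5-C7 is 123°, at the transition state 127°, in the form it reaches 122°. C5-C7 comes to 1.51 Å at the saddle, against 1.49 Å in the form it leaves and 1.49 Å in the form it reaches.

A: And the energies?

B: The zero is the starting form, with gas-phase electronic energy. The path crosses a barrier of 14.4 kcal/mol. The path started from one starting conformer.

A: Where does it end?

B: The end lies 2.8 kcal/mol above the start. The same profile gives 11.6 kcal/mol for the reverse step.

A: And the forecast figure?

B: For the barrier the guess came to 10.0 kcal/mol, 4.4 kcal/mol too low.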